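`COC(=O)[N-:7][N+:3](C)=[CH2:9].C/[CH:5]=[CH:6]\CC#N`

The bonds to be made are C9-C6 and N7-C5, in the reaction `COC(=O)[N-:7][N+:3](C)=[CH2:9].C/[CH:5]=[CH:6]\CC#N>>COC(=O)[N:7]1[N:3](C)[CH2:9][C@@H:6](CC#N)[C@H:5]1C`. As drawn, from left to right, this step is a 1,3-dipolar cycloaddition of an azomethine imine to an alkene. The azomethine imine is `COC(=O)[N-:7][N+:3](C)=[CH2:9]`. Its three-atom chain runs from C9, a methylene end double-bonded to N3, through N3, which bears a methyl group and the formal positive charge, to N7, which bears a methoxycarbonyl group and the formal negative charge. The alkene is `C/[CH:5]=[CH:6]\CC#N`, with its double bond between C5 and C6, drawn cis. C5 bears a methyl group and one hydrogen; C6 bears one hydrogen and a cyanomethyl group, a methylene carbon that carries the cyano group. No bond breaks outright. C9-N3 drops to a single bond, and C6-C5 drops to a single bond. The product `COC(=O)[N:7]1[N:3](C)[CH2:9][C@@H:6](CC#N)[C@H:5]1C` is a neutral five-membered ring of N7, N3, C9, C6 and C5, with the two formal charges gone and with C5 and C6 now stereocentres. Both barriers are electronic energies in the gas phase, counted from the separated molecules, on geometries from B3LYP-D3(BJ)/def2-SVP. The path computed for this step runs through the endo saddle point. +5.2 kcal/mol: by so much this step's barrier moves from B3LYP-D3(BJ)/def2-SVP, 4.1 kcal/mol, to B3LYP-D3(BJ)/def2-TZVP, 9.3 kcal/mol. In its class 339 steps are computed alike, median move +4.9 kcal/mol; eight of ten of those steps lie between +3.8 kcal/mol and +6.1 kcal/mol: this step lies inside that span. What carries over to a next step computed alike is the barrier at B3LYP-D3(BJ)/def2-SVP plus the class's median, with an allowance of 1.2 kcal/mol, as an estimate of the barrier at B3LYP-D3(BJ)/def2-TZVP: in the class itself that held for eight of ten or more of the steps. If nothing is added, this step's barrier at B3LYP-D3(BJ)/def2-SVP is 5.2 kcal/mol off the one at B3LYP-D3(BJ)/def2-TZVP; once the median is added the distance is 0.3 kcal/mol (the sum: 9.0 kcal/mol): within the allowance. This step is not among the 339 steps counted.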